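The task is to follow the step `c1ccc([CH:9]=[N+:1]=[N-:5])cc1.c1coc([C:7]#[CH:4])n1>>c1ccc([C@H:9]2[N:1]=[N:5][C:7](c3ncco3)=[CH:4]2)cc1` from its reactant end to its product end and to state which bonds change, where the transition state lies, how high the barrier stands and in what order the new bonds arise.

At the reactant end stand two separate molecules. One is `c1ccc([CH:9]=[N+:1]=[N-:5])cc1`, with a phenyl ring and one hydrogen on C9. From C9 runs a chain of three atoms, C9, N1 and N5, drawn with two double bonds, a formal positive charge on N1 and a formal negative charge on N5. The other is `c1coc([C:7]#[CH:4])n1`, with a triple bond between C7 and C4. C4 carries a hydrogen, and C7 is bonded to a carbon of a five-membered ring that holds one oxygen and one nitrogen. That ring carbon stands between the oxygen and the nitrogen.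

The drawn product is `c1ccc([C@H:9]2[N:1]=[N:5][C:7](c3ncco3)=[CH:4]2)cc1`. In it C9, N1, N5, C7 and C4 make up a five-membered ring, with one double bond between N1 and N5 and another between C7 and C4. C9 keeps its phenyl ring, and C7 keeps the ring with oxygen and nitrogen. Two bonds form: C9-C4 and N5-C7. C9-N1 drops to a single bond, and C4-C7, triple at the reactant end, is drawn double in the product.

As drawn, from left to right, this step is a 1,3-dipolar cycloaddition of a diazo compound to an alkyne.

The path can now be read with numbers. Unless the sentence names something else, read every energy as electronic energy at B3LYP-D3(BJ)/def2-SVP in the gas phase and every barrier as measured from the complex of the two partners. The bond orders are of Wiberg's kind, in the IAO basis.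

The atoms to watch are C9 and C4, and N5 and C7, the two pairs that end up bonded. At 2% of the stretch of the path in which the bonds change, the electronic energy at B3LYP-D3(BJ)/def2-SVP in the gas phase is 9.9 kcal/mol above the complex of the two partners, with C9-C4 at 2.53 Å (bond order 0.08), N5-C7 at 2.68 Å (0.04).

Where does the transition state lie? The transition state lies at 30% of the stretch of the path in which the bonds change.

How high is it? The calculation arrives at a barrier that comes to 16.7 kcal/mol above the complex of the two partners, in electronic energy at B3LYP-D3(BJ)/def2-SVP in the gas phase. Beside it stands a barrier that comes to 18.0 kcal/mol above the complex of the two partners, in electronic energy at ωB97M-V/def2-TZVP//B3LYP-D3(BJ)/def2-SVP in the gas phase.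

How far have C9-C4 and N5-C7 come at that point, taken as a pair? The two forming bonds have made 26% of their change in bond order at the transition state, on average: by that measure (under 40% early, over 60% late) it is early; where it lies on the way, in per cent of the stretch, is another measure.

Do C9-C4 and N5-C7 change together or one after the other? Along the path C9-C4 changes before N5-C7.

At which points of the stretch does each of them reach its midpoint? C9-C4 is half changed at 40% of the stretch of the path in which the bonds change, and N5-C7 is half changed at 59% of that stretch.

Look again at the pairs C9 with C4 and N5 with C7, now at the close of the stretch. At 99% of the stretch of the path in which the bonds change, the electronic energy at B3LYP-D3(BJ)/def2-SVP in the gas phase is 33.3 kcal/mol below the complex of the two partners, with C9-C4 at 1.53 Å (bond order 0.99), N5-C7 at 1.54 Å (0.98). From the point at 99% of that stretch the energy has 11.9 kcal/mol yet to fall to the minimum at the product end of the path. The step has a reaction energy that comes to -45.2 kcal/mol between the minima at the two ends of the path, in electronic energy at B3LYP-D3(BJ)/def2-SVP in the gas phase.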